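In `CC(=O)[N-:9][N+:2](C)=[CH2:1].C[C:7]#[C:6]c1ccoc1>>CC(=O)[N:9]1[N:2](C)[CH2:1][C:6](c2ccoc2)=[C:7]1C` two bonds have to be made, C1-C6 and N9-C7, and nothing has to break outright. C1-N2 drops to a single bond, and C6-C7, triple on the left, stands as a double bond on the right. Look at who brings what. The first molecule is a short chain of three atoms: the methylene end C1, then N2 with its methyl group and positive formal charge, then N9 with its acetyl group and negative formal charge. The second molecule has C6 bearing the furan ring and C7 bearing a methyl group. C1 ends up bound to C6 and N9 to C7, so a ring closes. The product has a five-membered ring holding both nitrogens.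

The step drawn here, read from left to right, is a 1,3-dipolar cycloaddition of an azomethine imine to an alkyne.

The saddle point and the minima on both sides were optimised at B3LYP-D3(BJ)/def2-SVP, and every other level here is a single point on those geometries. For a chemist planning a reaction, two questions are open. How high is the barrier? How far does that number differ from level to level? What follows is electronic energy at B3LYP-D3(BJ)/def2-SVP in the gas phase, with each barrier counted from the separated molecules, wherever nothing else is named. To reach the saddle point, the two molecules face a barrier of 10.7 kcal/mol in electronic energy above the separated molecules at B3LYP-D3(BJ)/def2-SVP in the gas phase.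

Now the other levels, one name after another. The level that keeps the functional of the geometry and changes the basis set comes first, with a barrier of 14.1 kcal/mol in electronic energy above the separated molecules at B3LYP-D3(BJ)/def2-TZVP//B3LYP-D3(BJ)/def2-SVP in the gas phase. A second functional on that same basis set brings a barrier of 12.7 kcal/mol in electronic energy above the separated molecules at PBE0-D3(BJ)/def2-TZVP//B3LYP-D3(BJ)/def2-SVP in the gas phase. Then comes a third functional on a basis set of its own, and it shows a barrier of 14.7 kcal/mol in electronic energy above the separated molecules at M06-2X/6-311+G(d,p)//B3LYP-D3(BJ)/def2-SVP in the gas phase.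

What about the far end of the step, the product against the starting pair? The geometry's own level has a reaction energy of -63.0 kcal/mol in electronic energy between the separate, relaxed molecules of the two sides at B3LYP-D3(BJ)/def2-SVP in the gas phase. In the same order of levels, the first single point shows a reaction energy of -54.6 kcal/mol in electronic energy between the separate, relaxed molecules of the two sides at B3LYP-D3(BJ)/def2-TZVP//B3LYP-D3(BJ)/def2-SVP in the gas phase. The second has a reaction energy of -64.9 kcal/mol in electronic energy between the separate, relaxed molecules of the two sides at PBE0-D3(BJ)/def2-TZVP//B3LYP-D3(BJ)/def2-SVP in the gas phase. The third has a reaction energy of -60.8 kcal/mol in electronic energy between the separate, relaxed molecules of the two sides at M06-2X/6-311+G(d,p)//B3LYP-D3(BJ)/def2-SVP in the gas phase.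

Back to the barrier, now set against the geometry's own level, with the levels in the same order. In electronic energy in the gas phase, the change from B3LYP-D3(BJ)/def2-SVP to B3LYP-D3(BJ)/def2-TZVP//B3LYP-D3(BJ)/def2-SVP raises the barrier, counted from the separated molecules, by 3.4 kcal/mol. For the second functional, in electronic energy in the gas phase, the change from B3LYP-D3(BJ)/def2-SVP to PBE0-D3(BJ)/def2-TZVP//B3LYP-D3(BJ)/def2-SVP raises the barrier, counted from the separated molecules, by 2.0 kcal/mol. For the third, in electronic energy in the gas phase, the change from B3LYP-D3(BJ)/def2-SVP to M06-2X/6-311+G(d,p)//B3LYP-D3(BJ)/def2-SVP raises the barrier, counted from the separated molecules, by 4.0 kcal/mol.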